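`C[C:9](=O)[NH:8][C@@H:6](O)[CH:2](C)C`

The ring of four reacting atoms, C2, C6, N8 and C9, belongs to the saddle point of this step: `C[C:9](=O)[NH:8][C@@H:6](O)[CH:2](C)C>>[H]/[N:8]=[CH:6]\O.C[C:9](=O)[CH:2](C)C`. In this step a carbon-carbon bond forms, a carbon-carbon bond breaks, a carbon-nitrogen bond breaks and a carbon-nitrogen single bond becomes a double bond; the steps of its class, steps that start from one molecule, taken from two public data sets and computed anew, all share this pattern of bonds between the same elements. The sorting looks at the changing bonds and at which of them share an atom, at nothing beyond in the molecule; the members hold up to 10 non-hydrogen atoms. The reactant `C[C:9](=O)[NH:8][C@@H:6](O)[CH:2](C)C` is one open-chain molecule, an amide whose nitrogen N8 carries a hydrogen and is bonded to two carbons. One of these is the acetyl carbon C9, which bears a methyl group and the carbonyl oxygen. The other is C6, a stereocentre, which bears a hydroxyl group, a hydrogen and the isopropyl carbon C2. C2 itself bears two methyl groups and a hydrogen. The four reacting atoms stand in the reactant as a chain, in the sequence C9, N8, C6, C2, so C2 and C9 are joined through N8 and C6. In the step, C6-C2 breaks, N8-C9 breaks and C2-C9 forms, while C6-N8 rises to a double bond. One molecule gives two. The new bond C2-C9 makes the ketone `C[C:9](=O)[CH:2](C)C`, whose carbonyl carbon C9 now bears the isopropyl carbon C2 in place of N8. The new double bond makes formimidic acid, `[H]/[N:8]=[CH:6]\O`, in which N8 bears its hydrogen and C6 bears a hydrogen and the hydroxyl group. The two barriers are taken from the minimum at the reactant end of the path; one level serves throughout, B3LYP-D3(BJ)/def2-SVP in the gas phase, for geometries and harmonic frequencies too; in this class one molecule passes through the saddle point. The zero-point energy is the vibrational energy left at absolute zero; the saddle point's share less the starting point's is added to the electronic barrier. A correction of -2.9 kcal/mol leads from this step's barrier of 91.1 kcal/mol in electronic energy to 88.2 kcal/mol with zero-point energy. 151 steps counted for the class: a median correction of -3.2 kcal/mol, four in five between -4.2 kcal/mol and -2.4 kcal/mol; this step's correction lies inside that range. A margin of 1.0 kcal/mol around the electronic barrier less 3.2 kcal/mol took in at least four in five of these steps: keep it for a further step. Here: 91.1 kcal/mol less 3.2 kcal/mol leaves 87.9 kcal/mol, against 88.2 kcal/mol computed: 0.3 kcal/mol apart, inside the margin.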